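The 4-methoxyphenyl member: `COc1ccc([C:1](/[CH:6]=[CH:7]\[CH3:4])=[O:9])cc1>>COc1ccc(/[C:1](=[CH:6]/[CH:7]=[CH2:4])[OH:9])cc1`. The 4-(methoxycarbonyl)phenyl member: `COC(=O)c1ccc([C:1](/[CH:6]=[CH:7]\[CH3:4])=[O:9])cc1>>COC(=O)c1ccc(/[C:1](=[CH:6]/[CH:7]=[CH2:4])[OH:9])cc1`.

Taken from left to right as drawn, each of the two reactions is a [1,5] sigmatropic shift of hydrogen from a methyl group, cis to the carbonyl group, to the oxygen of an enone or enal, giving a dienol.

The single change between the two structures lies on the aromatic ring: the 4-methoxyphenyl member carries a methoxy group where the 4-(methoxycarbonyl)phenyl member carries a methyl ester group, joined to the ring through its carbonyl carbon. On the left-hand side of each reaction stands an aryl ketone. There C1 is the carbonyl carbon, double-bonded to O9 and bonded to the ring and to C6. C6 is double-bonded to C7, and C7 bears the methyl carbon C4, which holds H4. This methyl group stands cis to the carbonyl group across the C7-C6 double bond. On the right-hand side stands a dienol: O9 bears the former H4 as a hydroxyl group, and C4 is a methylene end. In both reactions the H4-O9 bond forms and the H4-C4 bond breaks. C1-O9 drops to a single bond. C7-C6 drops to a single bond. C6-C1 rises to a double bond. C4-C7 rises to a double bond. The changed group sits on the ring carbon across from the one that bears C1, on the left-hand and the right-hand side alike. It sits further off from the atoms whose bonds change: the whole ring stands between it and C1.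

The reaction energies compared are electronic ones, for the gas phase; two reaction energies within 1.0 kcal/mol of each other are too close to call; otherwise the more negative one is named as the lower; reactants and products keep the structures optimised at B3LYP-D3(BJ)/def2-SVP, at whichever level their energy is computed; a reaction energy is, for both members, the difference between the reactant and the product, each at its lowest located minimum, left-hand side subtracted from right-hand side.

The 4-methoxyphenyl member's reaction energy at B3LYP-D3(BJ)/def2-SVP amounts to 10.7 kcal/mol, the 4-(methoxycarbonyl)phenyl member's to 9.1 kcal/mol; the difference comes to 1.6 kcal/mol, and the lower value belongs to the 4-(methoxycarbonyl)phenyl member.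

At ωB97M-V/def2-TZVP the 4-methoxyphenyl member shows a reaction energy of 10.5 kcal/mol, the 4-(methoxycarbonyl)phenyl member one of 9.3 kcal/mol; the two differ by 1.2 kcal/mol, with the 4-(methoxycarbonyl)phenyl member the lower.

The difference, the 4-(methoxycarbonyl)phenyl member's reaction energy less the 4-methoxyphenyl member's, is what a formal exchange would cost or give: the 4-(methoxycarbonyl)phenyl member's reaction forwards together with the 4-methoxyphenyl member's backwards.

The shifts from B3LYP-D3(BJ)/def2-SVP to ωB97M-V/def2-TZVP are -0.2 kcal/mol (the 4-methoxyphenyl member) and +0.2 kcal/mol (the 4-(methoxycarbonyl)phenyl member); that takes the difference from -1.6 kcal/mol to -1.2 kcal/mol: a change of 0.4 kcal/mol.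

Within the class (148 counted pairs from 120 reactions), signs aside, the median is 0.8 kcal/mol for a reaction energy's shift and 0.6 kcal/mol for a difference's change, and 1.2 kcal/mol bounds the change in eight pairs out of ten; of 89 pairs with a lower member at B3LYP-D3(BJ)/def2-SVP, that member is still the lower at ωB97M-V/def2-TZVP in 65, the other one in 1, and the call is too close in 23; the pairs counted for the class include this pair.

For a pair of the class that was not counted, the difference at B3LYP-D3(BJ)/def2-SVP serves as the estimate at ωB97M-V/def2-TZVP, to within 1.2 kcal/mol eight times out of ten; the ranking is kept in 65 of 89 ranked pairs; single reaction energies are shifted more, but less than twice as much: 0.8 kcal/mol against 0.6 kcal/mol in the median; agreement between the two settings is counted; the accuracy of either level is a separate matter.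

For this pair the rule is off by 0.4 kcal/mol, a miss within the 1.2 kcal/mol that covers eight pairs in ten; at B3LYP-D3(BJ)/def2-SVP as at ωB97M-V/def2-TZVP, the lower reaction energy belongs to the 4-(methoxycarbonyl)phenyl member.

How often such an estimate holds was counted on some computed cases of the class; for further cases it may hold less often.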